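How high is the barrier for turning the amide in this molecule? `[CH2:5]1[C@H:2]([N:10]([C:1](=[O:4])[c:11]2nnn(c2)C[C@@H](O)CO)[C@H:9]([c:8]2cccc[cH:7]2)[S:3]1)[C:6]([O:12]CC)=O` The moving part is C1-N10, which joins the carbonyl carbon C1 to the ring nitrogen N10. No bond forms or breaks: this is a turn about the bond from carbon to nitrogen in a tertiary amide. N10 sits in a five-membered ring with S3, C2 carries the ethyl ester through C6, and C9 carries the phenyl ring through C8. C1 also holds the triazole through C11, and the diol chain hangs off that triazole. Behind energies and structures stands OrbMol v2 (a neural network potential).

A forecaster was given the structures, the kind of step and a remark on the starting form, and no number. The forecaster reasoned that the partial double bond in C1-N10 was weakened: N10 sat in the sulfur ring between substituted carbons, and that crowding, along with the electron-withdrawing ester and sulfur, made it a poorer donor and a little pyramidal. The triazole on C1 seemed to compete for conjugation with the carbonyl and to clash with whichever ring carbon lay opposite O4, raising the starting form. The forecaster began from an ordinary proline-like amide in the gas phase and took some off, as nothing around the molecule stabilised the polar planar form. At the saddle, the forecaster argued, the nitrogen lone pair left conjugation and the nitrogen pyramidalised, stretching the axis to a near single-bond value. The start put the ester carbon beside O4, with some dipole repulsion, and pressed the phenyl carbon against the triazole, with some stacking attraction, while the end put the phenyl-bearing carbon beside the small oxygen and turned the ester toward the triazole. These effects seemed to cancel nearly, with a slight edge for the end form, and the forecaster committed to an end just below the start.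

Now for the calculation. Gas-phase electronic energy is meant, measured from the starting minimum. The path has a barrier of 18.9 kcal/mol. The path was traced from one starting conformer. On the barrier the forecaster offered 15.0 kcal/mol, which is 3.9 kcal/mol too low. The step ends 1.9 kcal/mol above its start. On end minus start the forecaster offered -0.5 kcal/mol, which is 2.4 kcal/mol too low. The profile also carries a barrier of 17.0 kcal/mol for the way back.

On to the geometry. C2 and C9 trade places: C2 is on the side of O4 in the first minimum, C9 in the second minimum. In the first minimum the dihedral angle O4-C1-N10-C9 is about 175°, at the transition state 55°, in the second minimum about -10°. In the first minimum the torsion O4-C1-N10-C2 is about -5°, at the saddle point -73°, in the second minimum about 155°. At the saddle point both groups on N10 lean toward O4, one on each face of the carbonyl plane. C1-N10 is 1.36 Å in the first minimum, 1.44 Å at the saddle and 1.37 Å in the second minimum. For the axis at the saddle point the guess came to 1.45 Å, 0.01 Å too long. In the first minimum the angle sum at N10 is 360°, at the saddle point about 340°, in the second minimum 359°. Just one of the two ways over the top was followed.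

The outer groups deserve a look too. The group joined through C6-C2 turns as well. The torsion O12-C6-C2-C5 runs from about 120° in the first minimum to -147° in the transition state and to about -85° in the second minimum. A turn about C9-C8 comes with the motion. In the first minimum the torsion angle S3-C9-C8-C7 is about -80°, at the saddle point -168°, in the second minimum about -105°. One last note for the file, on where these values come from. OrbMol v2 was fitted to ωB97M-V in def2-TZVPD.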